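`O=[S@@:4](c1ccco1)[O:2][CH2:1][CH:9]=[CH2:5]`

I begin with the ring in which the bonds change: at the saddle point the reacting atoms C1, O2, S4, C5 and C9 form a ring of five atoms. I write the step down as drawn, with those labels: `O=[S@@:4](c1ccco1)[O:2][CH2:1][CH:9]=[CH2:5]>>O=[S@:4](c1ccco1)([CH2:5][CH:9]=[CH2:1])=[O:2]`. As drawn, from left to right, this step is a [2,3] rearrangement of an allyl sulfinate to an allyl sulfone.

Now I read the structures. On the left, S4 carries the furan ring, a doubly bonded oxygen and O2. O2 is joined to C1, C1 to C9, and C9 is double-bonded to C5. On the right, S4 is joined to C5, and C1 ends a double bond with C9. So C5-S4 forms and C1-O2 breaks. C5-C9 drops to a single bond. C9-C1 rises to a double bond. O2-S4 rises to a double bond. I commit to that reading.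

The saddle point and the minima on both sides were optimised at B3LYP-D3(BJ)/def2-SVP, in gas phase. Every other level here is a single point on those geometries. How high is the barrier at the geometry's own level? What does each other level give for it? What do they give for the two ends of the step? And how far does each level stand from the geometry's own?

Unless something else is named, an energy here is an electronic energy at B3LYP-D3(BJ)/def2-SVP in the gas phase, and a barrier is counted from the reactant at its lowest located minimum. I start with the geometry's own level, and the calculation gives a barrier in electronic energy above the reactant at its lowest located minimum at B3LYP-D3(BJ)/def2-SVP in the gas phase that comes to 38.1 kcal/mol. I take the next level and find a barrier in electronic energy above the reactant at its lowest located minimum at B3LYP-D3(BJ)/6-31G(d)//B3LYP-D3(BJ)/def2-SVP in the gas phase that comes to 35.9 kcal/mol. Then comes a barrier in electronic energy above the reactant at its lowest located minimum at M06-2X/6-31G(d)//B3LYP-D3(BJ)/def2-SVP in the gas phase that comes to 45.2 kcal/mol. I note down a barrier in electronic energy above the reactant at its lowest located minimum at ωB97X-D/def2-SVP//B3LYP-D3(BJ)/def2-SVP in the gas phase that comes to 44.4 kcal/mol. The next single point brings a barrier in electronic energy above the reactant at its lowest located minimum at ωB97X-D/6-311+G(d,p)//B3LYP-D3(BJ)/def2-SVP in the gas phase that comes to 41.5 kcal/mol. The sixth level yields a barrier in electronic energy above the reactant at its lowest located minimum at ωB97X-D/def2-TZVP//B3LYP-D3(BJ)/def2-SVP in the gas phase that comes to 37.7 kcal/mol.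

Now the two ends of the step, in the same order. I start with a reaction energy of 4.4 kcal/mol in electronic energy between the separate, relaxed molecules of the two sides at B3LYP-D3(BJ)/def2-SVP in the gas phase. Next I write a reaction energy of 0.5 kcal/mol in electronic energy between the separate, relaxed molecules of the two sides at B3LYP-D3(BJ)/6-31G(d)//B3LYP-D3(BJ)/def2-SVP in the gas phase. Then comes a reaction energy of 2.7 kcal/mol in electronic energy between the separate, relaxed molecules of the two sides at M06-2X/6-31G(d)//B3LYP-D3(BJ)/def2-SVP in the gas phase. I note down a reaction energy of 2.3 kcal/mol in electronic energy between the separate, relaxed molecules of the two sides at ωB97X-D/def2-SVP//B3LYP-D3(BJ)/def2-SVP in the gas phase. The next single point brings a reaction energy of -0.6 kcal/mol in electronic energy between the separate, relaxed molecules of the two sides at ωB97X-D/6-311+G(d,p)//B3LYP-D3(BJ)/def2-SVP in the gas phase. The sixth level yields a reaction energy of -12.0 kcal/mol in electronic energy between the separate, relaxed molecules of the two sides at ωB97X-D/def2-TZVP//B3LYP-D3(BJ)/def2-SVP in the gas phase.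

That leaves the shifts, and I keep the order of levels. Set against B3LYP-D3(BJ)/def2-SVP, B3LYP-D3(BJ)/6-31G(d)//B3LYP-D3(BJ)/def2-SVP lowers the barrier, counted from the reactant at its lowest located minimum, by 2.2 kcal/mol, both in electronic energy in the gas phase. Next, set against B3LYP-D3(BJ)/def2-SVP, M06-2X/6-31G(d)//B3LYP-D3(BJ)/def2-SVP raises the barrier, counted from the reactant at its lowest located minimum, by 7.1 kcal/mol, both in electronic energy in the gas phase. I go on: set against B3LYP-D3(BJ)/def2-SVP, ωB97X-D/def2-SVP//B3LYP-D3(BJ)/def2-SVP raises the barrier, counted from the reactant at its lowest located minimum, by 6.3 kcal/mol, both in electronic energy in the gas phase. Then, set against B3LYP-D3(BJ)/def2-SVP, ωB97X-D/6-311+G(d,p)//B3LYP-D3(BJ)/def2-SVP raises the barrier, counted from the reactant at its lowest located minimum, by 3.4 kcal/mol, both in electronic energy in the gas phase. I close the row with this one: set against B3LYP-D3(BJ)/def2-SVP, ωB97X-D/def2-TZVP//B3LYP-D3(BJ)/def2-SVP moves the barrier, counted from the reactant at its lowest located minimum, by 0.4 kcal/mol, which counts as about the same, both in electronic energy in the gas phase.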